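What barrier and what transition state belong to the step `C[CH2:5][OH:3].CC(C)C[C:7](C(F)(F)F)=[O:1]>>C[CH:5]=[O:3].CC(C)C[C@@H:7](C(F)(F)F)[OH:1]`?

The forecaster pictured H5 moving as a hydride from C5 to C7 and H3 moving as a proton from O3 to O1 at once. As drawn, from left to right, this step is an uncatalysed transfer of two hydrogens from an alcohol to a carbonyl group. Partner A is `C[CH2:5][OH:3]`, which bears O3, C5, H3 and H5, and partner B is `CC(C)C[C:7](=[O:1])C(F)(F)F`, which bears O1 and C7. The drawing shows what must change. H5-C7 and H3-O1 form, H5-C5 and O3-H3 break, C5-O3 rises to a double bond and C7-O1 drops to a single bond. C5 carries a methyl group besides O3 and H5. C7 carries the trifluoromethyl group and the isobutyl group besides O1.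

The forecaster reasoned that the trifluoromethyl group should make C7 markedly electron-poor and the carbonyl strongly accepting toward hydride. It reasoned that the isobutyl group would do little to oppose this. The forecaster judged partner A a weak hydride donor. The forecaster argued that this weak donor should keep the barrier up, and that the electrophilic ketone should bring it below what an ordinary dialkyl ketone would demand. A figure for the barrier was expected to come from the balance of these two influences.

The forecaster reasoned that the step should run downhill since the trifluoromethyl group should destabilise the ketone relative to its carbinol. It argued that a downhill step should push the transition state toward the reactants. It reasoned that C7 should take up the hydride before the hydride had travelled very far. The forecaster argued that a hydride transfer between two carbon centres should still keep the two partial bonds comparable in length. The forecaster concluded that H5 should sit in a balanced arrangement between C5 and C7. The forecaster judged the transition state central.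

The height of the climb is the first question for the calculation. Unless something else is named, an energy here is an electronic energy at ωB97M-V/def2-TZVP on geometries from B3LYP-D3(BJ)/def2-SVP in the gas phase and a barrier is counted from the separated molecules. The calculation splits the climb into the reshaping of the two partners and their contact: the 42.8 kcal/mol of electronic energy to distort partner A, the 15.8 kcal/mol of electronic energy to distort partner B and the electronic interaction energy of -41.8 kcal/mol between them add up to the barrier of 16.8 kcal/mol in electronic energy above the separated molecules at B3LYP-D3(BJ)/def2-SVP in the gas phase. Beside it stands a barrier of 26.5 kcal/mol at ωB97M-V/def2-TZVP//B3LYP-D3(BJ)/def2-SVP in the gas phase, in electronic energy, above the separated molecules. The blind forecast of 32.0 kcal/mol for the barrier in electronic energy above the separated molecules at ωB97M-V/def2-TZVP//B3LYP-D3(BJ)/def2-SVP in the gas phase was 5.5 kcal/mol too high. The step as a whole carries a reaction energy of -5.1 kcal/mol at ωB97M-V/def2-TZVP//B3LYP-D3(BJ)/def2-SVP in the gas phase, in electronic energy, between the separate, relaxed molecules of the two sides.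

Next comes the geometry of the moving hydrogens. The optimised transition state has a single imaginary frequency of 1430i cm-1. On C5 the calculation has H5-C5 at 1.11 Å at the reactant end of the path and H5-C5 at 1.36 Å at the transition state. The forecast of 1.32 Å for H5-C5 was 0.04 Å too short, which counts as a hit. On C7 the calculation has H5-C7 at 1.11 Å at the product end of the path and H5-C7 at 1.33 Å at the transition state. The forecast of 1.42 Å for H5-C7 was 0.09 Å too long, which counts as a hit. The second hydrogen stands between its two oxygens, with O3-H3 at 1.15 Å and H3-O1 at 1.24 Å.

The electrons come next. By bond order is meant the Wiberg bond order in the IAO basis, by charge the IAO charge, at B3LYP-D3(BJ)/def2-SVP. Across the two partners, partner A has given up 0.27 e of charge at the transition state, and partner B has taken up 0.27 e of charge at the transition state. The path has a single stage, and along the path H5-C5 and O3-H3 change together.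

The last question is how far each bond has come. For the hydrogen on carbon, H5-C5 stands at 53% of its change in bond order at the transition state, and H5-C7 stands at 51% of its change in bond order. For the hydrogen on oxygen, O3-H3 stands at 46% of its change in bond order, and H3-O1 stands at 47% of its change in bond order. On average the four forming and breaking bonds stand at 49% of their change in bond order. The blind forecast that the transition state would be central holds: the transition state is central.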